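The reaction as drawn is `C[C:7]([CH3:4])=[CH:9][N-:1][N+:8]#[C:2]c1ccc(C#N)cc1>>C[C:7](=[CH2:4])/[CH:9]=[N:1]\[N:8]=[CH:2]\c1ccc(C#N)cc1`: C2 carries a phenyl ring with a cyano group on it, and H4 sits on C4, one of the two methyl carbons on C7. The step drawn here, read from left to right, is a [1,6] shift of hydrogen from a methyl group, cis to the dipole on the far carbon of the vinyl group, to the nitrile carbon of an N-vinyl nitrile imine, giving an azine. This shift is one of two rival steps of this nitrile imine, and this calculation does not show it to beat the other, ring closure to a 4H-pyrazole.

The drawing marks N8 with the positive formal charge and N1 with the negative one. N1 is bonded to C9, and C9 is doubly bonded to C7. The chain from C4 through C7, C9, N1 and N8 to C2 is six atoms long. Along this chain, H4-C2 forms and H4-C4 breaks. C4-C7 rises to a double bond, C9-N1 rises to a double bond, and C7-C9 drops to a single bond. N8-C2, a triple bond on the left, is a double bond on the right. How high is the barrier to this step, and how far does that number differ from level to level? What does the reaction energy come to?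

The saddle point and the minima on both sides were optimised at B3LYP-D3(BJ)/def2-SVP, and every other level here is a single point on those structures. The setting, unless another is named: electronic energy, B3LYP-D3(BJ)/def2-SVP, the gas phase, with a barrier measured from the reactant at its lowest located minimum. On the optimised structures themselves, the calculation gives a barrier that comes to 26.1 kcal/mol in electronic energy above the reactant at its lowest located minimum at B3LYP-D3(BJ)/def2-SVP in the gas phase. The first single point brings a barrier that comes to 29.3 kcal/mol in electronic energy above the reactant at its lowest located minimum at B3LYP/def2-SVP//B3LYP-D3(BJ)/def2-SVP in the gas phase. The second carries a barrier that comes to 24.7 kcal/mol in electronic energy above the reactant at its lowest located minimum at B3LYP-D3(BJ)/6-31G(d)//B3LYP-D3(BJ)/def2-SVP in the gas phase. Next in the series stands a barrier that comes to 25.6 kcal/mol in electronic energy above the reactant at its lowest located minimum at PBE0-D3(BJ)/def2-SVP//B3LYP-D3(BJ)/def2-SVP in the gas phase. The saddle point then has a barrier that comes to 25.7 kcal/mol in electronic energy above the reactant at its lowest located minimum at PBE0-D3(BJ)/def2-TZVP//B3LYP-D3(BJ)/def2-SVP in the gas phase. The series closes with a barrier that comes to 24.9 kcal/mol in electronic energy above the reactant at its lowest located minimum at ωB97X-D/6-311+G(d,p)//B3LYP-D3(BJ)/def2-SVP in the gas phase.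

Now the reaction energies, taken from the nitrile imine `CC(C)=C[N-][N+]#Cc1ccc(C#N)cc1` to the azine `C=C(C)/C=N\N=C\c1ccc(C#N)cc1`. The optimised structures themselves give a reaction energy of -19.7 kcal/mol in electronic energy between the reactant and the product, each at its lowest located minimum at B3LYP-D3(BJ)/def2-SVP in the gas phase. The first single point brings a reaction energy of -17.2 kcal/mol in electronic energy between the reactant and the product, each at its lowest located minimum at B3LYP/def2-SVP//B3LYP-D3(BJ)/def2-SVP in the gas phase. For the second, the step has a reaction energy of -22.2 kcal/mol in electronic energy between the reactant and the product, each at its lowest located minimum at B3LYP-D3(BJ)/6-31G(d)//B3LYP-D3(BJ)/def2-SVP in the gas phase. The third carries a reaction energy of -18.3 kcal/mol in electronic energy between the reactant and the product, each at its lowest located minimum at PBE0-D3(BJ)/def2-SVP//B3LYP-D3(BJ)/def2-SVP in the gas phase. The fourth comes out with a reaction energy of -19.4 kcal/mol in electronic energy between the reactant and the product, each at its lowest located minimum at PBE0-D3(BJ)/def2-TZVP//B3LYP-D3(BJ)/def2-SVP in the gas phase. The last single point gives a reaction energy of -25.6 kcal/mol in electronic energy between the reactant and the product, each at its lowest located minimum at ωB97X-D/6-311+G(d,p)//B3LYP-D3(BJ)/def2-SVP in the gas phase.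

What separates each barrier from the one on the optimised structures? Taking the levels in the same order, at B3LYP-D3(BJ)/def2-SVP, in electronic energy, the D3(BJ) dispersion term lowers the barrier, counted from the reactant at its lowest located minimum, by 3.2 kcal/mol. For the next level in the series, set against B3LYP-D3(BJ)/def2-SVP, B3LYP-D3(BJ)/6-31G(d)//B3LYP-D3(BJ)/def2-SVP lowers the barrier, counted from the reactant at its lowest located minimum, by 1.4 kcal/mol; both barriers are in electronic energy in the gas phase. The third single point stands as follows: set against B3LYP-D3(BJ)/def2-SVP, PBE0-D3(BJ)/def2-SVP//B3LYP-D3(BJ)/def2-SVP moves the barrier, counted from the reactant at its lowest located minimum, by 0.5 kcal/mol: the two values count as about the same; both barriers are in electronic energy in the gas phase. For the fourth, set against B3LYP-D3(BJ)/def2-SVP, PBE0-D3(BJ)/def2-TZVP//B3LYP-D3(BJ)/def2-SVP moves the barrier, counted from the reactant at its lowest located minimum, by 0.4 kcal/mol: the two values count as about the same; both barriers are in electronic energy in the gas phase. For the last, set against B3LYP-D3(BJ)/def2-SVP, ωB97X-D/6-311+G(d,p)//B3LYP-D3(BJ)/def2-SVP lowers the barrier, counted from the reactant at its lowest located minimum, by 1.2 kcal/mol; both barriers are in electronic energy in the gas phase.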